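Which bonds have to be made and broken in `Fc1ccccc1/[CH:7]=[CH:5]\[CH2:2][O:9][C:6](C(F)(F)F)=[NH:4]>>Fc1ccccc1[C@@H:7]([NH:4][C:6](C(F)(F)F)=[O:9])[CH:5]=[CH2:2]`? N4-C7 forms and O9-C2 breaks.

As drawn, from left to right, this step is a [3,3]-sigmatropic rearrangement of an allylic imidate to an amide (the Overman type).

What does the reactant hold at its reacting atoms? C6 carries the trifluoromethyl group, a double bond to N4 and a single bond to O9. N4 bears one hydrogen. O9 is joined to the methylene carbon C2, and C2 to C5. C5 is linked by a double bond to C7, which bears one hydrogen and the ortho-fluorophenyl ring.

Which other bonds change in the drawing? C6-O9 rises to a double bond and N4-C6 drops to a single bond. C2-C5 rises to a double bond and C5-C7 drops to a single bond.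

What shape do the reacting atoms take at the saddle point? They form a ring of six atoms, a chair.

What is new in the product? C7 is now a stereocentre: it bears hydrogen, the ortho-fluorophenyl ring, N4, and a vinyl group attached through C5, with C2 as its methylene end. N4 is now an amide nitrogen that still bears its hydrogen, and C6 is the carbonyl carbon of that amide.

Gas phase, electronic energies, barriers from the reactant at its lowest located minimum; the geometries come from B3LYP-D3(BJ)/def2-SVP.

-2.9 kcal/mol: by so much this step's barrier moves from M06-2X/def2-TZVP, 40.3 kcal/mol, to ωB97M-V/def2-TZVP, 37.4 kcal/mol.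

Among the 211 steps of its class computed alike the median move is -2.1 kcal/mol; between -3.0 kcal/mol and -1.3 kcal/mol lie eight of ten: this step lies inside that span.

For a next step of this class computed alike: add the class's median to the barrier at M06-2X/def2-TZVP and allow for 0.9 kcal/mol: in eight of ten or more of these steps the sum lay that near the barrier at ωB97M-V/def2-TZVP.

This step's own barriers, 40.3 kcal/mol at M06-2X/def2-TZVP and 37.4 kcal/mol at ωB97M-V/def2-TZVP, differ by 2.9 kcal/mol; the sum with the median, 38.2 kcal/mol, is 0.8 kcal/mol off, within the allowance.

The 211 steps counted do not include this step.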